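Both reactions use the same alkyne and differ in one group on the azide. The allyl member is `C=CC[N:8]=[N+:1]=[N-:4].C1COC([C:6]#[CH:3])O1>>C=CC[n:8]1[n:1][n:4][cH:3][c:6]1C1OCCO1`, and the methoxymethyl member is `COC[N:8]=[N+:1]=[N-:4].C1COC([C:6]#[CH:3])O1>>COC[n:8]1[n:1][n:4][cH:3][c:6]1C1OCCO1`. The alkyne `[CH:3]#[C:6]C1OCCO1` carries a saturated ring of five atoms with two oxygens on C6, while C3 bears a hydrogen. The azides are `C=CC[N:8]=[N+:1]=[N-:4]` and `COC[N:8]=[N+:1]=[N-:4]`. Each has a terminal N4, a central N1 and a substituted N8. Across the two partners, N8-C6 forms and N4-C3 forms, and the new ring holds N8, N1, N4, C3 and C6. The variation sits directly on N8, an atom that gains a bond. In both members a methylene carbon stands on N8. In the allyl member that carbon is joined to a carbon-carbon double bond, and in the methoxymethyl member it is joined to an oxygen that carries a methyl group. Neither group contributes an atom to the new ring.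

The forecaster reasoned that neither group would take part in bond making and that any influence would pass inductively or through small shifts in the azide's frontier orbitals. It reasoned that the oxygen of the methoxymethyl group would pull both frontier orbitals of the azide down slightly. That shift should help one orbital pairing and hurt the other, and the net effect on the barrier should be small. The allyl group was thought to behave like a plain alkyl group, and its double bond might bind the starting complex slightly tighter. A tighter complex would raise the allyl barrier slightly when counted from that complex. The forecaster concluded that the methoxymethyl member would have the marginally lower barrier, and that the two barriers would be about the same.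

Unless the sentence names something else, read every energy as electronic energy at ωB97M-V/def2-TZVP on geometries from B3LYP-D3(BJ)/def2-SVP in the gas phase and every barrier as measured from the complex of the two partners. The blind forecast that the two barriers would come out about the same does not hold: the barrier in electronic energy above the complex of the two partners at ωB97M-V/def2-TZVP//B3LYP-D3(BJ)/def2-SVP in the gas phase for the allyl member, 20.2 kcal/mol, is lower than that for the methoxymethyl member, 21.7 kcal/mol. Concerning the size of the separation, the blind forecast of 0.7 kcal/mol for the gap between the two barriers in electronic energy above the complex of the two partners at ωB97M-V/def2-TZVP//B3LYP-D3(BJ)/def2-SVP in the gas phase came out 0.8 kcal/mol too small. With the group on N8 as the one change, the barrier in electronic energy above the complex of the two partners at ωB97M-V/def2-TZVP//B3LYP-D3(BJ)/def2-SVP in the gas phase of the allyl member lies 1.5 kcal/mol below that of the methoxymethyl member.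

What do the two transition states look like, bond by bond? For the bonds, bond orders are Wiberg bond orders in the IAO basis, at B3LYP-D3(BJ)/def2-SVP. The group stands on N8. The bonds to ask about are N8-C6, then N4-C3. At the transition state of the allyl member, N4-C3 and N8-C6 are about equally far along, and at the transition state of the methoxymethyl member, N4-C3 and N8-C6 are about equally far along. The two members are about the same in the mean share of their change in bond order that the two forming bonds have made, the share of its change in bond order that N8-C6 has made, the share of its change in bond order that N4-C3 has made and the synchronicity, all at the transition state. The transition state is early in both members.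

The step ends in `C=CCn1nncc1C1OCCO1` for the allyl member and in `COCn1nncc1C1OCCO1` for the methoxymethyl member. The reaction energy in electronic energy between the minima at the two ends of the path at ωB97M-V/def2-TZVP//B3LYP-D3(BJ)/def2-SVP in the gas phase for the allyl member, -74.4 kcal/mol, is lower than that for the methoxymethyl member, -70.4 kcal/mol.

A second pair of barriers can stand beside the first. The allyl member has a barrier of 16.9 kcal/mol in electronic energy above the complex of the two partners at B3LYP-D3(BJ)/def2-SVP in the gas phase for the allyl member, and the methoxymethyl member has a barrier of 18.0 kcal/mol in electronic energy above the complex of the two partners at B3LYP-D3(BJ)/def2-SVP in the gas phase for the methoxymethyl member.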